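The bonds that have to be made and broken are those between the labelled atoms of `CC(C)[C:6]1=[CH:7][C:4](=O)[C:9]1(C)C>>CC(C)[C:6]([CH:7]=[C:4]=O)=[C:9](C)C`. The step drawn here, read from left to right, is an electrocyclic ring opening of a cyclobutenone to a vinylketene. C4-C9 breaks, and every other bond of the product joins atoms already bonded in the reactant. C4-C7 rises to a double bond. C6-C9 rises to a double bond. C7-C6 drops to a single bond. The reactant is a four-membered carbocycle with one double bond in the ring and one ketone carbonyl group. In this molecule C4 is the carbonyl carbon, bonded to its oxygen, to C7 and to C9. C7 carries one hydrogen and stands in the ring double bond with C6. C6 bears an isopropyl group, and C9 bears two methyl groups. The product is an open chain. Its C4 is a terminal carbon with two double bonds, one to oxygen and one to C7. Its C7 carries the one hydrogen and links that unit to C6. Its C6 is bonded to C7, to the isopropyl group and to C9, and the alkene formed by C6 and C9 ends in the two methyl groups on C9. Both levels are run on one set of geometries, from B3LYP-D3(BJ)/def2-SVP; electronic energies in the gas phase are used throughout; a reaction energy is the difference between the reactant and the product, each at its lowest located minimum. From M06-2X/def2-TZVP to ωB97M-V/def2-TZVP this step's reaction energy goes from 1.9 kcal/mol to 4.4 kcal/mol, a shift of +2.5 kcal/mol. For this class (919 counted steps), the median shift is +2.5 kcal/mol and eight of ten fall between +2.0 kcal/mol and +3.1 kcal/mol; this step, one of those counted, lies inside that span. Given a further step of the class, the estimate of the reaction energy at ωB97M-V/def2-TZVP is the value at M06-2X/def2-TZVP plus 2.5 kcal/mol, usually to within 0.6 kcal/mol, that span's farthest reach from its median; such a margin covers the move from one level to the other and says nothing of the error left at the second. On this step 1.9 kcal/mol plus 2.5 kcal/mol gives 4.4 kcal/mol, which is the value computed at ωB97M-V/def2-TZVP to the tenth.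

How often such an estimate holds was counted on some computed cases of the class; for further cases it may hold less often.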